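Four bonds have to change in `O=[N+]([O-])[C@H:2]1[CH:9]=[N:7][CH2:6]1>>O=[N+]([O-])/[CH:2]=[CH:9]/[N:7]=[CH2:6]`: C2-C6, C2-C9, N7-C6 and C9-N7. The step drawn here, read from left to right, is a four-electron ring opening of a 1-azetine.

The molecule on the left is a small ring with a nitro group on it. The ring has four atoms, three carbons and one nitrogen, and it holds one double bond. Going round it by label, C2 is joined to C9, C9 is double-bonded to N7, N7 is joined to C6, and C6 is joined back to C2. C2 is the substituted carbon: it carries the nitro group and one hydrogen, and with C9 and C6 as its other neighbours it is the one stereocentre of the molecule. C9 carries one hydrogen and no group. N7 carries neither a hydrogen nor a group. C6 is a methylene carbon with its two hydrogens. The nitro group stands on one end of the bond that has to go, C2-C6, and the other end of that bond bears hydrogens alone. C9, the ring neighbour of C2, also bears a hydrogen alone.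

The molecule on the right is an open chain built from the same atoms, running from C2 through C9 and N7 to C6. The nitro group stands on one end of that chain and a methylene end closes off the other. The chain has two double bonds, one between C2 and C9 and one between N7 and C6, with a single bond between C9 and N7. The double bond between C2 and C9 is drawn trans, with the nitro group and N7 on opposite sides.

For a chemist tallying the changes, the list is short. C2-C6 breaks, and it is the one bond in the step that is lost. C2-C9 rises to a double bond. N7-C6 rises to a double bond. C9-N7 drops to a single bond. No bond forms between atoms that were apart, and every hydrogen stays on its carbon. The nitro group is drawn the same on both sides, with its plus charge on nitrogen and its minus charge on one oxygen. The stereocentre at C2 is gone in the product, where that carbon has three neighbours: its hydrogen, the nitro nitrogen and C9.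

How far a bond has come means the share that it has made of its change in Wiberg bond order between the path's two ends; energies are electronic, at B3LYP-D3(BJ)/def2-SVP, in the gas phase, counted from the minimum at the reactant end of the path. The step has a barrier of 28.8 kcal/mol and a reaction energy of -10.1 kcal/mol. At the saddle point C2-C6 measures 2.09 Å (bond order 0.56). There the breaking bond has come 45% of its way; in its class, 284 steps computed alike, the median is 46% and eight of ten lie between 44% and 50%: this step lies at the lower edge of that span. These steps split at their median reaction energy, -6.2 kcal/mol: the more downhill half has its saddle points at a median of 45%, the other half at 47%: in this class the bonds have come less far at the saddle points of the more downhill steps; this step is of the more downhill half. Its class beside two others computed alike, in the order of their median reaction energies; each gives that median and the median of how far the bonds have come at the saddle points: an intramolecular Diels-Alder reaction, 166 steps: -36.3 kcal/mol, 35%; a [2+2] cycloaddition of a ketene with an alkene to a cyclobutanone, 53 steps: -28.4 kcal/mol, 41%; this step's class, 284 steps: -6.2 kcal/mol, 46%.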